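Question: for the addition of one hydroxyl group of `OCCO` across `N#N` to give `[H]/N=N\OCCO`, how high is the barrier, and how does its value depend on the level at which the energy is evaluated?

Answer: The bonds come from the labelled equation `OCC[OH:4].[N:1]#[N:9]>>OCC[O:4]/[N:1]=[N:9]\[H]`. O4-H4 breaks. O4-N1 forms, and N9-H4 forms. The hydrogen H4 leaves the oxygen O4 and ends on N9, while O4 becomes attached to N1. The two nitrogen atoms are drawn with a triple bond in the reactant and with a double bond in the product. The second hydroxyl group and the two carbon atoms of the diol are drawn the same on both sides of the equation. At the saddle point the reacting atoms O4, H4, N9 and N1 form a ring of four atoms.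

The structures of the saddle point and of the minima on both sides were optimised at B3LYP-D3(BJ)/def2-SVP in the gas phase; the two further levels are single points on those structures. What does the climb to this ring cost at the level of the geometry, and which way does the value go at each of the other two? One convention is needed for the energies: energies are given in electronic energy at B3LYP-D3(BJ)/def2-SVP in the gas phase, unless something else is named, and a barrier is counted from the separated molecules.

For the level of the geometry, the calculation finds a barrier of 83.0 kcal/mol in electronic energy above the separated molecules at B3LYP-D3(BJ)/def2-SVP in the gas phase. Next in the order of the names comes the level that shares its basis set, with a barrier of 84.8 kcal/mol in electronic energy above the separated molecules at B3LYP/def2-SVP//B3LYP-D3(BJ)/def2-SVP in the gas phase. Set against the starting level, going from B3LYP-D3(BJ)/def2-SVP to B3LYP/def2-SVP//B3LYP-D3(BJ)/def2-SVP, in electronic energy in the gas phase, raises the barrier, counted from the separated molecules, by 1.8 kcal/mol. The remaining level yields a barrier of 98.3 kcal/mol in electronic energy above the separated molecules at M06-2X/def2-TZVP//B3LYP-D3(BJ)/def2-SVP in the gas phase. For this last comparison, going from B3LYP-D3(BJ)/def2-SVP to M06-2X/def2-TZVP//B3LYP-D3(BJ)/def2-SVP, in electronic energy in the gas phase, raises the barrier, counted from the separated molecules, by 15.2 kcal/mol.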